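`CC/[C:8]([CH3:2])=[CH:5]/[C:3](C)=[O:9]`

H2-O9 forms and H2-C2 breaks in this reaction: `CC/[C:8]([CH3:2])=[CH:5]/[C:3](C)=[O:9]>>CC[C:8](=[CH2:2])/[CH:5]=[C:3](/C)[OH:9]`. As drawn, from left to right, this step is a [1,5] sigmatropic shift of hydrogen from a methyl group, cis to the carbonyl group, to the oxygen of an enone or enal, giving a dienol. The reactant is an open-chain enone. C3 carries the carbonyl oxygen O9 and a methyl group and is joined to C5, which bears one hydrogen and is double-bonded to C8. C8 carries an ethyl group and the methyl carbon C2, which holds H2. H2 passes from C2 to O9. C2-C8 and C5-C3 each rise to a double bond, while C8-C5 and C3-O9 each drop to a single bond. In the product dienol, C2 is a methylene end on C8, and O9 is a hydroxyl oxygen on C3. Barriers are heights above the reactant at its lowest located minimum; the barriers told here are electronic energies, all at B3LYP-D3(BJ)/def2-SVP; no structure was relaxed in a solvent model: each such model acts on the gas-phase geometries as they are. This step has a barrier of 27.7 kcal/mol in the gas phase and one of 29.1 kcal/mol in a conductor-like polarizable continuum model of acetonitrile, a shift of +1.4 kcal/mol with the change of medium. In the class as counted, 169 steps, the shift of the barrier has +1.1 kcal/mol as its median and +0.7 kcal/mol to +1.5 kcal/mol as the span of eight in ten; this step, itself counted, lies within that span. With a further step of the class in view, the barrier in the conductor-like model of acetonitrile is estimated as the one in the gas phase plus 1.1 kcal/mol; that estimate has a margin of 0.4 kcal/mol, the span's greatest distance from the median; that margin is on the change of medium alone. Worked through for this step, 27.7 kcal/mol plus 1.1 kcal/mol equals 28.8 kcal/mol; computed in the conductor-like model of acetonitrile, the barrier is 29.1 kcal/mol; the two lie 0.3 kcal/mol apart, inside the margin; the barrier in the gas phase, left as it is, lies 1.4 kcal/mol from the value computed in the conductor-like model of acetonitrile.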